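The groups at the reacting atoms can be read off the step as drawn, `O=[N+]([O-])c1cc[c:1](-[c:3]2[n:2][o:9][c:4](=O)[o:5]2)cn1>>O=[C:4]=[O:9].O=[N+]([O-])c1cc[c:1]([N:2]=[C:3]=[O:5])cn1`. C1 is a carbon of a pyridine ring, and through it that ring is attached to C3 of a second ring. The two neighbours of C1 in the pyridine are carbons that each bear a hydrogen, and one of them stands between C1 and the ring nitrogen. The ring nitrogen is thus meta to C1. A nitro group sits on the carbon para to C1, and that carbon is bonded directly to the ring nitrogen. The second ring in `O=[c:4]1[o:9][n:2][c:3](-[c:1]2ccc([N+](=O)[O-])nc2)[o:5]1` is five-membered and runs C3, N2, O9, C4, O5 and back to C3. C3 bears the pyridine ring as its one substituent. N2, O9 and O5 bear none. C4 stands between the two ring oxygens O9 and O5 and carries an exocyclic carbonyl oxygen. On the right of the arrow stand `O=C=O` and `O=C=Nc1ccc([N+](=O)[O-])nc1`.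

The step drawn here, read from left to right, is a loss of carbon dioxide from a dioxazolone to an isocyanate (the Lossen type).

Reading the two sides against each other gives the account of the step. One bond forms and three break. C1-N2 forms and C1-C3 breaks, so the pyridine ring passes from C3 to the neighbouring ring atom N2. N2-O9 breaks and C4-O5 breaks, so the five-membered ring is cut in two places and falls into two pieces. One piece holds C4, O9 and the carbonyl oxygen, and it leaves as carbon dioxide. The other holds N2, C3 and O5, and it stays on the pyridine ring as the isocyanate group, bound through N2 to C1. O9-C4 rises to a double bond in the carbon dioxide, beside the carbonyl group that C4 already carries. C3-O5 rises to a double bond in the isocyanate group, where C3 now stands between N2 and O5. The nitro group and the pyridine ring are drawn alike on both sides of the arrow.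

How far a bond has come means the share that it has made of its change in Wiberg bond order between the path's two ends; energies are electronic, at B3LYP-D3(BJ)/def2-SVP, in the gas phase, counted from the minimum at the reactant end of the path. 42.4 kcal/mol is the barrier, -48.8 kcal/mol the reaction energy. The saddle point in numbers: C1-N2 2.17 Å (bond order 0.14), C1-C3 1.53 Å (bond order 0.85), N2-O9 1.90 Å (bond order 0.36) and C4-O5 2.30 Å (bond order 0.13). 46%: so far, on the mean, the four forming and breaking bonds have come at the saddle point; over 259 steps of the class, computed alike, the median is 45%, and the middle eight tenths run from 44% to 46%: this step lies at the upper edge of that span, within a point of its end. These steps split at their median reaction energy, -46.1 kcal/mol: the more downhill half has its saddle points at a median of 45%, the other half at 45%: within a point of each other: in this class the two halves do not part; this step is of the more downhill half. Its class beside two others computed alike, in the order of their median reaction energies; each gives that median and the median of how far the bonds have come at the saddle points: this step's own class, 259 steps: -46.1 kcal/mol, 45%; 617 steps of the kind a hetero-Diels-Alder reaction of a diene with a heterodienophile: -15.4 kcal/mol, 43%; 72 steps of the kind a [3,3]-sigmatropic shift of an allylic azide (Winstein rearrangement): +3.5 kcal/mol, 52%. A next step of this step's class has one point to allow for around the class's median: eight of ten or more of its steps keep within that.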